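`FC(F)(F)[C:7]#[N+:5][O-:6].COC[C:4](C(F)F)=[O:9]`

Five atoms, C7, N5, O6, C4 and O9, make up the ring in which the bonds change in this step: `FC(F)(F)[C:7]#[N+:5][O-:6].COC[C:4](C(F)F)=[O:9]>>COC[C@@:4]1(C(F)F)[O:6][N:5]=[C:7](C(F)(F)F)[O:9]1`. The step drawn here, read from left to right, is a 1,3-dipolar cycloaddition of a nitrile oxide to a carbonyl group.

The left side holds two separate molecules. One is the nitrile oxide `[O-:6][N+:5]#[C:7]C(F)(F)F`, a chain of C7, N5 and O6 with a triple bond between C7 and N5, a formal plus charge on N5 and a formal minus charge on O6. A trifluoromethyl group stands on C7. The other is the ketone `COC[C:4](=[O:9])C(F)F`, whose carbonyl group joins C4 to O9 by a double bond. C4 carries a difluoromethyl group and a methoxymethyl group.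

The right side holds one molecule, `COC[C@@:4]1(C(F)F)[O:6][N:5]=[C:7](C(F)(F)F)[O:9]1`, with a ring of five atoms: two carbons, two oxygens and one nitrogen. Two bonds form. The new bond C7-O9 joins the nitrile oxide's carbon to the carbonyl oxygen, and the new bond O6-C4 joins the nitrile oxide's oxygen to the carbonyl carbon. No atom is lost from either molecule, and the drawing shows no link between two atoms cut entirely. O9-C4 drops to a single bond. C7-N5, triple on the left, is a double bond on the right. The product is drawn with formal charges on neither N5 nor O6. C4 is a stereocentre in the product, and the drawing gives one configuration there.

Throughout this class two molecules become one; a reaction energy here is the product side's energy less the reactant side's, taken between the separate, relaxed molecules of the two sides; energies, geometries and harmonic frequencies alike come from B3LYP-D3(BJ)/def2-SVP, gas phase; the free energies refer to 298.15 K and to ideal gases at 1 atm each; by the entropy term is meant minus the temperature times the step's change of entropy: plus where entropy falls, minus where it rises. The electronic reaction energy of this step, -37.1 kcal/mol, becomes -18.9 kcal/mol in free energy: the correction amounts to +18.2 kcal/mol. The entropy term, taken alone, is +15.9 kcal/mol: joining two molecules into one turns translation and rotation into vibration; the rest of the correction, +2.3 kcal/mol, is zero-point energy and thermal enthalpy. For the 30,148 computed steps of whatever class in which two molecules become one, the largest with 28 non-hydrogen atoms, the middle one of the corrections is +18.1 kcal/mol; four in five stay between +16.0 kcal/mol and +19.8 kcal/mol; for a step whose class is not counted, that gives the rule by the count of molecules: electronic reaction energy plus 18.1 kcal/mol, margin 2.1 kcal/mol. The margin is too narrow for some kinds of joining, though, whose correction is only about 15 kcal/mol. Among 75 counted steps of this class the median correction is +17.4 kcal/mol; +16.2 kcal/mol to +18.4 kcal/mol holds four in five; this step lies inside that range. With the class known, add 17.4 kcal/mol to a further step's electronic reaction energy to get the one in free energy, with a margin of 1.2 kcal/mol, the greatest distance from the median inside that range; at least four in five of the counted steps lie within it; what the margin covers is the correction's spread, not the error of a reaction energy. On this step, by the count of molecules alone, -37.1 kcal/mol plus 18.1 kcal/mol gives -19.0 kcal/mol, which lies 0.1 kcal/mol from the computed -18.9 kcal/mol: inside the count's margin of 2.1 kcal/mol. Worked with the class's median, -37.1 kcal/mol plus 17.4 kcal/mol comes to -19.7 kcal/mol, which lies 0.8 kcal/mol from the computed -18.9 kcal/mol, inside the class's margin of 1.2 kcal/mol; the nearer estimate is the one by the count of molecules.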